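Take the ring of six atoms in which the bonds change. Four of its carbons come from the diene `Cl/[CH:1]=[CH:8]/[CH:5]=[CH2:7]`, where C1 carries the chlorine and C7 is the methylene end. The other two come from the alkyne `N#C[C:2]#[CH:9]`, where C2 carries the cyano group and C9 carries a hydrogen.

You can join these two molecules in two ways, and each way has a name. On the meta path, drawn as `Cl/[CH:1]=[CH:8]/[CH:5]=[CH2:7].N#C[C:2]#[CH:9]>>N#C[C:2]1=[CH:9][C@H:1](Cl)[CH:8]=[CH:5][CH2:7]1`, C7-C2 and C1-C9 form. On the ortho path, drawn as `Cl/[CH:1]=[CH:8]/[CH:5]=[CH2:7].N#C[C:2]#[CH:9]>>N#C[C:2]1=[CH:9][CH2:7][CH:5]=[CH:8][C@H:1]1Cl`, C7-C9 and C1-C2 form. Look at the diene end C7: on the meta path it meets C2, the carbon with the cyano group, and on the ortho path it meets C9, the carbon with the hydrogen. C1 takes the other alkyne carbon in each case. In the meta product, C9 stands between C1 and C2; in the ortho product, C1 and C2 are neighbours. The rest of the drawing reads the same for both paths: C5-C8 rises to a double bond, while C7-C5 and C8-C1 drop to single bonds and C2-C9 drops from a triple to a double bond.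

What is open here? How far has each new bond come at each transition state, how high is each barrier, and can the two paths be told apart at all?

One convention for what comes next: by bond order is meant the Wiberg bond order in the IAO basis, by charge the IAO charge, at B3LYP-D3(BJ)/def2-SVP. Start with the meta path, which shows lengths of 2.41 Å for C7-C2 and 2.16 Å for C1-C9 at the meta transition state. Now turn to the ortho path, with its other pairing of atoms, which shows lengths of 2.06 Å for C7-C9 and 2.66 Å for C1-C2 at the ortho transition state. Which of these two ortho bonds has come further? C7-C9 is further along than C1-C2 at the ortho transition state. And where do the two saddle points stand on their paths, nearer the starting molecules or nearer the products? The transition state is early in both paths.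

How high are the barriers? For energies, take this as given: the setting, unless another is named: electronic energy, ωB97M-V/def2-TZVP//B3LYP-D3(BJ)/def2-SVP, the gas phase, with a barrier measured from the separated molecules. Each path has its barrier, and you can set the two side by side: the barrier in electronic energy above the separated molecules at ωB97M-V/def2-TZVP//B3LYP-D3(BJ)/def2-SVP in the gas phase on the meta path, 19.4 kcal/mol, and that on the ortho path, 20.4 kcal/mol, are about the same. Written as a gap, the barrier in electronic energy above the separated molecules at ωB97M-V/def2-TZVP//B3LYP-D3(BJ)/def2-SVP in the gas phase of the ortho path and that of the meta path lie 1.0 kcal/mol apart, which counts as about the same. Your verdict on the two paths is this: the meta path and the ortho path lie too close to name a winner.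

Do the products tell the paths apart? The reaction energy in electronic energy between the separate, relaxed molecules of the two sides at ωB97M-V/def2-TZVP//B3LYP-D3(BJ)/def2-SVP in the gas phase on the meta path, -67.2 kcal/mol, and that on the ortho path, -66.7 kcal/mol, are about the same. What about the charges at the two diene ends, C7 and C1? The two paths are about the same in the charge on C7 and the charge on C1, all at the transition state. Finally, set one other pair of barriers beside the first: the barrier in electronic energy above the separated molecules at B3LYP-D3(BJ)/def2-SVP in the gas phase on the meta path, 13.9 kcal/mol, is higher than that on the ortho path, 12.7 kcal/mol.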